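For the step `O=[C:6]=[CH:8]/[CH:4]=[C:2](/c1ccncc1)[CH:7]=[CH2:9]>>O=[C:6]1[CH2:9][CH:7]=[C:2](c2ccncc2)[CH:4]=[CH:8]1`, how high is the barrier, how long is C6-C9 at the transition state, and where along the path does that transition state stand?

The forecaster judged at first sight that the ketene end would be an unusually good partner in this closure. As drawn, from left to right, this step is a six-electron ring closure of a dienylketene to a cyclohexa-2,4-dienone.

The structures can be read along the chain, starting at the oxygen. C6 carries the oxygen and is doubly bonded to C8. C8 is singly bonded to C4, and C4 is doubly bonded to C2. C2 carries the pyridine ring, joined through the ring carbon opposite the nitrogen, and is singly bonded to C7. C7 is doubly bonded to the methylene end, C9. C6 and C9 are the two ends of this chain, so a bond between them closes a ring. The product has a six-membered ring with a carbonyl group in it, and the pyridine ring stays where it was. One bond forms and none breaks: C6-C9 forms. C8-C4 rises to a double bond, and C2-C7 rises to a double bond. C6-C8 drops to a single bond, C4-C2 drops to a single bond, and C7-C9 drops to a single bond.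

The forecaster reasoned that C6 would be electrophilic and that the terminal ketene carbon would bear little load. It argued that the two pi systems of the cumulene would aid the shift of electrons. The activation demand should then lie below that of an all-carbon chain of the same length. The forecaster expected the pyridine ring to have only a small influence on the transition state. It assumed that the reactant as drawn would hide little conformational cost in the barrier. The forecaster reasoned that the closure would be strongly exothermic because a sigma bond would replace the weak pi bond of the ketene. It concluded that the transition state should be early and reactant-like, and that C6 and C9 should still stand far apart. It guessed a figure for that distance and a figure for the barrier.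

The calculation takes over from here: the level is ωB97M-V/def2-TZVP//B3LYP-D3(BJ)/def2-SVP in the gas phase and the energies are given in free energy (harmonic, 1 atm), unless something else is named; a barrier is counted from the minimum at the reactant end of the path. The saddle point on this path has a single imaginary frequency of 483i cm-1. The climb to it comes out as a barrier of 11.7 kcal/mol in free energy (harmonic, 1 atm) above the minimum at the reactant end of the path at ωB97M-V/def2-TZVP//B3LYP-D3(BJ)/def2-SVP in the gas phase. The blind forecast of 14.0 kcal/mol for the barrier in free energy (harmonic, 1 atm) above the minimum at the reactant end of the path at ωB97M-V/def2-TZVP//B3LYP-D3(BJ)/def2-SVP in the gas phase came out 2.3 kcal/mol too high. For the step as a whole, the calculation arrives at a reaction energy in free energy (harmonic, 1 atm) between the minima at the two ends of the path at ωB97M-V/def2-TZVP//B3LYP-D3(BJ)/def2-SVP in the gas phase that comes to -25.7 kcal/mol.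

Next comes the new bond. The optimised saddle point has C6-C9 at 2.20 Å at the transition state. The forecast of 2.20 Å for C6-C9 came out exactly right, which counts as a hit. The path ends with C6-C9 at 1.53 Å at the product end of the path.

The electronic side of the closure needs two further conventions: bond orders are Wiberg bond orders in the IAO basis and charges are IAO charges, at B3LYP-D3(BJ)/def2-SVP. At the ketene end, the charges are 0.45 e on C6 at the reactant end of the path and 0.40 e on C6 at the transition state. At the methylene end, they are -0.28 e on C9 at the reactant end of the path and -0.32 e on C9 at the transition state.

The ring bond under construction stands at a bond order of 0.28 for C6-C9, and C6-C9 has covered 28% of the way to its product bond order. Along the chain stand a bond order of 1.31 for C8-C4 and a bond order of 1.21 for C2-C7. The other three bonds of the chain show a bond order of 1.43 for C6-C8, a bond order of 1.48 for C4-C2 and a bond order of 1.61 for C7-C9. Along the path the bonds change in one stage. As to the position of the saddle point on the path, the blind forecast that the transition state would be early holds: the transition state is early.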